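The question is how high the barrier of the step `CO[C@H:4]([CH:8]=[CH2:1])[CH2:3][C:7](Cl)=[CH2:6]>>CO/[CH:4]=[CH:8]\[CH2:1][CH2:6][C:7](Cl)=[CH2:3]` lies, how long the two changing bonds are at the transition state, and where along the path that transition state stands. The forecaster pictured the six atoms C1, C8, C4, C3, C7 and C6 as one cyclic array with a single transition state. The step drawn here, read from left to right, is a Cope rearrangement. In the reactant, C4 bears the methoxy group and joins C8 to C3, C8 is double-bonded to C1, C3 is bonded to C7, and C7 bears the chlorine and is double-bonded to C6. As drawn, C1-C6 forms and C4-C3 breaks, while C8-C4 and C3-C7 each rise to a double bond and C1-C8 and C7-C6 each drop to a single bond.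

The oxygen lone pair of the methoxy group should feed into C4 as the breaking bond loosens, and that should lower the barrier relative to the bare hydrocarbon. The chlorine on C7 was thought to alter the picture only slightly. The boat shape should cost energy against a chair, through the eclipsed halves and through repulsion between the central carbons C8 and C7. The forecaster inferred the barrier from that cost and from the help of the methoxy group. The forecaster reasoned that the help at C4 would stretch the breaking bond C4-C3 further than the forming bond C1-C6, and it expected C4-C3 to be the longer of the two at the transition state. The forecaster expected a somewhat more stable product with its methoxy group on a conjugated double bond, and it reasoned that the transition state would be central.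

Now the calculation. For the energies, unless something else is named, an energy here is an electronic energy with zero-point energy at ωB97X-D/def2-TZVP on geometries from B3LYP-D3(BJ)/def2-SVP in the gas phase and a barrier is counted from the reactant at its lowest located minimum. The step as a whole comes out with a reaction energy of -2.4 kcal/mol at ωB97X-D/def2-TZVP//B3LYP-D3(BJ)/def2-SVP in the gas phase, in electronic energy with zero-point energy, between the reactant and the product, each at its lowest located minimum. In the calculation, with the saddle point and the minima on both sides kept as optimised at B3LYP-D3(BJ)/def2-SVP, the barrier in electronic energy with zero-point energy above the reactant at its lowest located minimum in the gas phase comes to 35.3 kcal/mol at B3LYP-D3(BJ)/def2-SVP, 35.4 kcal/mol at B3LYP-D3(BJ)/6-31G(d), 42.8 kcal/mol at ωB97M-V/def2-TZVP, 42.8 kcal/mol at ωB97X-D/6-311+G(d,p) and 42.6 kcal/mol at ωB97X-D/def2-TZVP. The blind forecast of 37.5 kcal/mol for the barrier in electronic energy with zero-point energy above the reactant at its lowest located minimum at ωB97X-D/def2-TZVP//B3LYP-D3(BJ)/def2-SVP in the gas phase was 5.1 kcal/mol too low.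

As for the course of the step, the path runs in one stage. Its saddle point is a boat: the six atoms of the ring lie roughly as in the boat form of cyclohexane. Taking the new bond, the product end of the path shows C1-C6 at 1.54 Å at the product end of the path, and the saddle point of the optimised path shows C1-C6 at 2.28 Å at the transition state. The forecast of 2.15 Å for C1-C6 was 0.13 Å too short, which counts as a hit. The bond that breaks appears in the reactant as C4-C3 at 1.55 Å at the reactant end of the path, and the saddle point has C4-C3 at 2.23 Å at the transition state. The forecast of 2.32 Å for C4-C3 was 0.09 Å too long, which counts as a hit. C1-C6 at the transition state, 2.28 Å, is longer than C4-C3, 2.23 Å.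

How far each bond has come needs a convention: bond orders are Wiberg bond orders in the IAO basis and charges are IAO charges, at B3LYP-D3(BJ)/def2-SVP. For the bonds that form and break, the calculation has C1-C6 with a bond order of 0.35 at the transition state and C4-C3 with a bond order of 0.39. On the side of C8, the ring has C1-C8 with a bond order of 1.52 and C8-C4 with a bond order of 1.37. On the side of C7, it has C7-C6 with a bond order of 1.49 and C3-C7 with a bond order of 1.42. C1-C6 has covered 35% of the way to its product bond order, and C4-C3 has covered 60% of the way to its product bond order. At the transition state, C4-C3 is further along than C1-C6. On average the two forming and breaking bonds stand at 47% of their change in bond order at the transition state. The blind forecast that the transition state would be central holds: the transition state is central.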